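In the drawn reactant `c12c(cccc2)C[C@H:8]([O:4][C:1](=[O:2])C)[C@H:5]1NC(=O)c1nc(n(c1)-c1ccc(cc1)Cl)-c1ccccc1Cl`, C8 carries an acetate through O4, and the acetyl carbon C1 bears the carbonyl oxygen O2. The neighbouring carbon C5 bears H5 and the nitrogen of an amide, and it is bonded directly to the benzene ring. The reactant holds a five-membered carbocycle fused to that benzene ring.

The step as drawn is `c1(-n2cc(nc2-c2ccccc2Cl)C(=O)N[C@H:5]2c3ccccc3C[C@@H:8]2[O:4][C:1](C)=[O:2])ccc(Cl)cc1>>[C:1](=[O:4])([OH:2])C.c1cc(ccc1-n1c(-c2ccccc2Cl)nc(C(N[C:5]2c3c(cccc3)C[CH:8]=2)=O)c1)Cl`. The reaction is a loss of acetic acid from an acetate.

Two bonds break, O4-C8 and C5-H5, and one forms, O2-H5. C1-O2 becomes single, while C1-O4 and C8-C5 each rise to a double bond.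

From the structures alone, the forecaster reasoned that H5 and the acetate lay on the same ring face and that O2 could reach H5 in a cyclic arrangement. The forecaster reasoned that C8 would carry partial positive charge and that this plain secondary carbon had no direct stabilisation for it. The amide nitrogen on the neighbouring carbon should slightly disfavour that charge. The forecaster judged the benzylic H5 next to nitrogen to be relatively acidic. The new double bond should gain from conjugation with the fused arene and the nitrogen lone pair. The forecaster concluded that these effects would roughly offset one another or give a small net lowering of the barrier against a simple secondary acetate. The forecaster expected the benzylic carbon to give up the proton readily and the carboxylate-like oxygen to act as a strong base. H5 should therefore sit in mid-flight between C5 and O2 at the transition state, with C5-H5 and O2-H5 of similar length.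

Which distances does the calculation give? The reactant has O4-C8 of length 1.43 Å in the path's first minimum and a C5-H5 distance of 1.09 Å at the reactant end of the path, and the product has an O2-H5 length of 0.97 Å at the end of the path. The computed saddle point has lengths of 1.20 Å for O2-H5 and 1.84 Å for O4-C8 and 1.41 Å for C5-H5. The guess of 1.30 Å for O2-H5 was 0.10 Å too long. On the carbon side, the forecast of 1.32 Å for C5-H5 turned out 0.09 Å too short.

How do the bonds appear at this saddle point? GFN2-xTB supplied the Wiberg bond orders. The three bonds that form or break appear as O2-H5 with a bond order of 0.47 in the transition state, O4-C8 with a bond order of 0.46 and C5-H5 with a bond order of 0.34. The acetate unit has C1-O2 with a bond order of 1.39 and C1-O4 with a bond order of 1.44. The ring has C8-C5 with a bond order of 1.24.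

How high does the saddle point stand? The measure is gas-phase electronic energy, from the reactant-side minimum. OrbMol v2 (a neural network potential) provided structures and energies. The potential was built to copy ωB97M-V/def2-TZVPD. A small network taught on like steps at the potential's target DFT level adjusted the electronic energies and left the geometries unchanged. This step has an activation barrier of 48.4 kcal/mol. The blind guess of 43.0 kcal/mol for the barrier proved 5.4 kcal/mol too low. The step as a whole carries a 2.3 kcal/mol reaction energy from one end of the path to the other, the products lying together as one complex. The barrier belongs to one initial conformer. Zero-point energy is left out of the electronic energies, while a hydrogen moves in this step.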